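`C[C:8]#[N+:2][C-:3](c1cccc(F)c1)[CH:5]=[CH2:4]`

A methyl group on C8, and a fluorinated phenyl ring and a vinyl group on C3: these are the groups around the reacting atoms in `C[C:8]#[N+:2][C-:3](c1cccc(F)c1)[CH:5]=[CH2:4]>>C[C:8]1=[N:2][C:3](c2cccc(F)c2)=[CH:5][CH2:4]1`. The step drawn here, read from left to right, is a 1,5-electrocyclisation of a C-vinyl nitrile ylide.

The chain of the reactant runs C8, N2, C3, C5, C4. C8 carries the methyl group and is joined to N2 by a triple bond. N2 has C3 as its other neighbour and bears the formal positive charge. C3 bears the formal negative charge and has three neighbours: N2, C5 and a carbon of the aryl ring. That ring is a phenyl ring with one fluorine at the meta position relative to C3. C5 carries one hydrogen and is joined by a double bond to C4, a methylene end with two hydrogens. C8 and C4 stand at the two ends of the chain, and these are the atoms that must meet.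

In this step the new bond C8-C4 forms, and no atom leaves. C3-C5 rises to a double bond. C5-C4 drops to a single bond. C8-N2 is a triple bond in the reactant and a double bond in the product. C3-N2 is drawn as a single bond on both sides of the arrow. The product `C[C:8]1=[N:2][C:3](c2cccc(F)c2)=[CH:5][CH2:4]1` is a neutral five-membered ring closed by C8-C4, and the formal charges are gone from the drawing. C4 is now a ring methylene, C8 keeps its methyl group and C3 keeps its aryl ring.

Geometries from B3LYP-D3(BJ)/def2-SVP; on them electronic energies in the gas phase, barriers from the reactant at its lowest located minimum. The barrier of this step: 11.5 kcal/mol at B3LYP-D3(BJ)/def2-SVP; 10.9 kcal/mol at B3LYP-D3(BJ)/def2-TZVP; the move, -0.6 kcal/mol. In its class, 65 steps computed alike, the same change comes to -0.7 kcal/mol in the median and to between -1.2 kcal/mol and -0.5 kcal/mol in eight of ten: this step lies inside that span. Add the class's median to a barrier at B3LYP-D3(BJ)/def2-SVP: in eight of ten or more of these steps the sum lay within 0.5 kcal/mol of the barrier at B3LYP-D3(BJ)/def2-TZVP; on a next step of the class allow for as much. For this step too the sum came within the allowance: 10.8 kcal/mol, 0.1 kcal/mol from its barrier at B3LYP-D3(BJ)/def2-TZVP; with nothing added the two barriers lie 0.6 kcal/mol apart; this step is itself among the 65 steps counted.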